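`C[Si](C)(C)[C:5]1=[CH:4][CH2:2][N:3]=[N:9][CH2:8]1`

The trimethylsilyl group stands on C5, one of the two carbons of the ring's carbon-carbon double bond; the other, C4, carries one hydrogen. The ring is `C[Si](C)(C)[C:5]1=[CH:4][CH2:2][N:3]=[N:9][CH2:8]1`, with six atoms as drawn: C5, C4, C2, N3, N9 and C8 in sequence, and C8 is joined back to C5. N3 and N9 are joined by a double bond, and each nitrogen has a methylene carbon as its ring neighbour. C8 is a direct neighbour of the silyl-bearing carbon, whereas C2 is separated from that carbon by C4. The ring therefore has two distinct carbon-nitrogen bonds, one on the silyl side and one on the hydrogen side. Silicon stays outside the ring, and no bond to it changes.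

The reaction as drawn is `C[Si](C)(C)[C:5]1=[CH:4][CH2:2][N:3]=[N:9][CH2:8]1>>C[Si](C)(C)[C:5]([CH:4]=[CH2:2])=[CH2:8].[N:3]#[N:9]`. The products are the diene `[CH2:2]=[CH:4][C:5](=[CH2:8])[Si](C)(C)C` and dinitrogen, `[N:3]#[N:9]`. Reading the two sides bond by bond, both carbon-nitrogen bonds are gone on the right, so two bonds break, C2-N3 and C8-N9, and the ring opens. The two nitrogens leave as one molecule, and N9-N3 rises to a triple bond. No pair of atoms that was unbonded in the ring becomes bonded in the products. The carbon chain C2, C4, C5, C8 stays connected in that sequence, and the double bond at its centre gives way to double bonds at both of its ends. C2 and C8 become the two terminal methylene carbons of the diene, and the silyl group remains on the inner carbon C5. All these changes belong to the same step, and the open question is the height of its barrier.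

Energies are electronic, at B3LYP-D3(BJ)/def2-SVP; the barrier is counted from the minimum at the reactant end of the path; each number in a solvent rests on single points at the gas-phase geometries and is set against the gas phase; 0.5 kcal/mol or less counts as about the same. For this step the calculation gives a barrier of 10.5 kcal/mol in the gas phase. For acetonitrile, the conductor-like model raises the barrier by 2.2 kcal/mol; SMD raises it by 3.0 kcal/mol. For toluene, the conductor-like model raises the barrier by 1.2 kcal/mol; SMD raises it by 1.7 kcal/mol. Of the two solvents in the conductor-like model, acetonitrile gives the higher barrier, by 1.0 kcal/mol. By charge is meant the IAO charge. The labelled atoms are the ring atoms C2, C4, C5, C8, N3 and N9 as drawn; at them C2-N3 and C8-N9 break, C2-C4 rises to a double bond, C5-C8 rises to a double bond, N9-N3 rises to a triple bond and C4-C5 drops to a single bond. Signs aside, the labelled atoms bear about as much charge at the transition state as at the reactant end of the path. In every 100 steps computed alike whose labelled atoms bear about as much charge, signs aside, at the transition state, acetonitrile in the conductor-like model lowers the barrier in 51, raises it in 16 and leaves it about the same in 33: this step belongs to the 16 with the higher barrier; in SMD acetonitrile raises this step's barrier.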